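The forecaster's first thought on seeing the structures went to the alkyne and the azide of this reaction: `c1(cc(O[C@@H]([C:1]#[CH:2])C)c(cc1F)Cl)N1C(C2=C(C1=O)CCCC2)=O.O(C)c1ccc(cc1)[N:3]=[N+:9]=[N-:5]>>C[C@H]([c:1]1[n:5][n:9][n:3]([cH:2]1)-c1ccc(cc1)OC)Oc1cc(c(cc1Cl)F)N1C(C2CCCCC=2C1=O)=O`. The forecaster was given the drawings, the changing bonds, the method and what was asked, but no number. The reaction is a cycloaddition of an azide to a terminal alkyne that gives the 1,4-triazole. In the substrate the alkyne carbon C1 bears a branched carbon with a methyl group and an aryloxy group, and C2 bears only hydrogen. In the anisyl azide N3 is bonded to the ring, N9 is the central nitrogen and N5 the terminal one. In the product C2 is bonded to N3 and C1 is bonded to N5.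

The forecaster reasoned that nothing in the substrate would activate the alkyne strongly. It thought the ether oxygen would give only a mild inductive withdrawal. It judged that the para-methoxy group would help a little and would change the barrier only modestly. It reasoned that the azide would have to bend substantially at N9, and it judged this distortion to be the main cost. It pictured the two large aromatic partners lying against each other, with dispersion binding them. It expected part of that binding to be lost at the compact transition state, and it concluded that this loss would add to the barrier.

For the geometry, the forecaster expected the two forming bonds to differ only slightly in length. It reasoned that the groups on C1 would hold N5 somewhat farther off, while the terminal C2 should let N3 come closer.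

Coordinates and energies were obtained with OrbMol v2, a neural network potential. The potential imitates ωB97M-V with def2-TZVPD. A small network taught on similar steps at the potential's target DFT level corrected geometries and energies alike. Energies are gas-phase electronic energy, counted from the partners' complex. The calculation returns a barrier that comes to 28.9 kcal/mol. The blind forecast of 24.5 kcal/mol for the barrier lay 4.4 kcal/mol too low. The step as a whole carries a reaction energy that comes to -65.3 kcal/mol between the minima at either end. A single conformer and arrangement of the partners was followed, and a lower one may exist.

Next comes the question of how far the bonds have changed, and here GFN2-xTB supplied both the charges and the Wiberg bond orders. The two forming bonds show a C2-N3 bond order of 0.25 at the saddle and a C1-N5 bond order of 0.26. The alkyne carbons and the azide nitrogens carry a C2-C1 bond order of 2.59 and an N9-N5 bond order of 2.08. The ring of the product holds C2-N3 at 1.35 Å at the path's end and C1-N5 at 1.36 Å in the path's last minimum.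

For the forming bonds themselves, the computed structure has C2-N3 at 2.13 Å in the transition structure. The guess of 2.12 Å for C2-N3 proved 0.01 Å too short. On the substituted side stands C1-N5 at 2.16 Å at the transition state. The forecast of 2.19 Å for C1-N5 lay 0.03 Å too long.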